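`O[NH:6][C:2](=[CH2:7])[CH:1]=[CH2:9]`

The bonds to be made and cut back lie between N6 and C9 and between C1 and C9 in this reaction: `O[NH:6][C:2](=[CH2:7])[CH:1]=[CH2:9]>>O[N@H+:6]1[CH2:9][CH-:1][C:2]1=[CH2:7]`. This step is classed by the bonds that change in it: a carbon-nitrogen bond forms and a carbon-carbon double bond becomes a single bond; the other members are steps that start from one molecule, taken from a public data set and computed anew, that share this pattern. The class takes in which changing bonds share an atom and leaves out all else in a structure; in size the members go up to 10 non-hydrogen atoms.

The reactant is a diene, an open chain of four carbons with a nitrogen substituent on an inner carbon. One double bond joins C2 to the methylene end C7, the other joins C1 to the methylene end C9, and a single bond links C1 and C2. C2 carries no hydrogen and C1 carries one. N6 stands on C2 and bears one hydrogen and a hydroxyl group. No atom of the reactant carries a formal charge. N6, C2, C1 and C9 make up a chain of four atoms, so joining its two ends closes a ring. N6-C9 forms, and C1-C9 drops to a single bond. The product is a four-membered ring of N6, C9, C1 and C2. N6 now bears a formal positive charge beside its hydroxyl group and its hydrogen, and it is drawn with a defined configuration. C9 is a ring methylene. C1 bears a formal negative charge and its one hydrogen. C2 has C7 as a methylene outside the ring.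

In this class one molecule passes through the saddle point; level, geometries and harmonic frequencies: B3LYP-D3(BJ)/def2-SVP; an ideal gas, 298.15 K, 1 atm; barriers count from the minimum at the reactant end of the path. From electronic to Gibbs free energy a barrier adds three changes: zero-point energy, thermal enthalpy, and entropy times minus the temperature. For this step the calculation gives 64.5 kcal/mol in electronic energy and 63.4 kcal/mol in free energy: its correction is -1.1 kcal/mol. The class is counted over 77 steps: their median correction is -1.3 kcal/mol, and four in five of them fall between -2.6 kcal/mol and 0.0 kcal/mol; the step told here lies inside that range. An estimate for a further step of the class: its electronic barrier with 1.3 kcal/mol taken off, give or take 1.3 kcal/mol; at least four counted steps in five bear that out. For this step the median correction gives 63.2 kcal/mol, the computed barrier 63.4 kcal/mol: a gap of 0.2 kcal/mol, inside the margin.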